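Which bonds change in the step `Fc1cccc(-c2ccccc2[C:1]2=[CH:4][C:8](=[O:7])[C:5](=[O:3])[O:9]2)c1>>Fc1cccc(-c2ccccc2[C:1]([CH:4]=[C:8]=[O:7])=[O:9])c1.[C-:5]#[O+:3]`, and what does each reacting atom bear at its end?

The reactant holds a five-membered ring of O9, C1, C4, C8 and C5. On C1 sits a biaryl group: a benzene ring joined to C1, with a second benzene ring on its ortho position, and that second ring carries a fluorine meta to the link between the two rings. C1 also bears the ring oxygen O9 by a single bond and C4 by a double bond. C4 carries one hydrogen, the sole hydrogen on the reacting atoms. C8, next to C4, is a ketone carbon with O7 as its oxygen. C5 stands between C8 and O9 and bears O3 by a double bond: it is the carbonyl carbon of a cyclic ester. The carbonyl groups at C8 and C5 are neighbours in the ring. The biaryl group and its fluorine stand outside the reacting atoms.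

As drawn, from left to right, this step is a loss of carbon monoxide from a furan-2,3-dione to an alpha-oxoketene.

The ring opens at two bonds: O9-C5 breaks and C5-C8 breaks. These two breaks cut C5 out of the ring with O3 on it, and that pair of atoms is the carbon monoxide, drawn with a triple bond between C5 and O3 and with formal charges of minus on C5 and plus on O3. Every other change as drawn is a change of order on a bond already there. O9-C1 rises to a double bond, and C1 now bears a ketone oxygen, O9, beside the biaryl group and C4. C4-C1 drops to a single bond. C8-C4 rises to a double bond, and C8 now carries double bonds to C4 and to O7: the chain C4, C8, O7 is the ketene, with its one hydrogen on C4.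

In this class one molecule passes through the saddle point; level, geometries and harmonic frequencies: B3LYP-D3(BJ)/def2-SVP; an ideal gas, 298.15 K, 1 atm; barriers count from the reactant at its lowest located minimum. Added here are the changes in zero-point energy and thermal enthalpy and the entropy term, which is minus the temperature times the change in entropy. The barrier goes from 29.3 kcal/mol in electronic energy to 25.4 kcal/mol in free energy: by -3.9 kcal/mol. By itself the entropy term is -1.7 kcal/mol: on one molecule's way to the saddle point, translation and nearly all rotation stay as they were. 313 reactions of the class are counted: their median correction is -4.0 kcal/mol, and four of five run from -4.5 kcal/mol to -3.2 kcal/mol; here it lies inside that range. What to try on a further reaction of the class: take off 4.0 kcal/mol, allow a margin of 0.8 kcal/mol; at least four cases in five stayed inside that. 29.3 kcal/mol less 4.0 kcal/mol leaves 25.3 kcal/mol; computed: 25.4 kcal/mol; the gap, 0.1 kcal/mol, lies inside the margin.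

How often such an estimate holds was counted on some computed cases of the class; for further cases it may hold less often.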